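`N#C[c:4]1[cH:7][cH:3]o[cH:5]1.C[N:8]=[O:6]`

What does changing the group on C4 from cyano to methoxy do to this cycloaddition with the nitroso partner, and what does its transition state look like?

Let us start with what the drawings show. The cyano member begins from `N#C[c:4]1[cH:7][cH:3]o[cH:5]1` and the methoxy member from `CO[c:4]1[cH:7][cH:3]o[cH:5]1`, and both meet `C[N:8]=[O:6]`. The two bonds that form are C5-N8 and C3-O6. The group we are changing sits on C4, an atom that takes part in neither new bond. C4 is joined directly to C5, the ring carbon that meets N8. So the change stands next to an atom that gains a bond, and nothing else differs between the two pairs.

Before any number, the forecaster reasoned that the ring would act as the diene and the nitroso compound as the two-atom partner. The forecaster argued that the nitroso group would offer a low-lying empty orbital, and that the reaction would turn on how easily the ring gives up electron density. It expected the methoxy group to push density towards C5 and to raise the ring's occupied orbital. The cyano group was expected to pull density out of the ring and to make C5 a poorer donor. The forecaster concluded that the methoxy member would have the lower barrier by a gap that it estimated.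

Energies are given in electronic energy at ωB97M-V/def2-TZVP//B3LYP-D3(BJ)/def2-SVP in the gas phase, unless something else is named, and a barrier is counted from the separated molecules. The blind forecast that the methoxy member would have the lower barrier holds: the barrier in electronic energy above the separated molecules at ωB97M-V/def2-TZVP//B3LYP-D3(BJ)/def2-SVP in the gas phase for the methoxy member, 15.7 kcal/mol, is lower than that for the cyano member, 18.6 kcal/mol. As to the size of that difference, the blind forecast of 3.0 kcal/mol for the gap by which the methoxy member would lie below the other, both barriers taken in electronic energy above the separated molecules at ωB97M-V/def2-TZVP//B3LYP-D3(BJ)/def2-SVP in the gas phase, came out 0.1 kcal/mol too large, which counts as a hit. Read from one member to the other, the barrier in electronic energy above the separated molecules at ωB97M-V/def2-TZVP//B3LYP-D3(BJ)/def2-SVP in the gas phase of the cyano member lies 2.9 kcal/mol above that of the methoxy member. Beside that stands a second pair of barriers: the barrier in electronic energy above the separated molecules at B3LYP-D3(BJ)/def2-SVP in the gas phase for the methoxy member, 9.8 kcal/mol, is lower than that for the cyano member, 12.1 kcal/mol.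

Now we can open up each transition state, one bond at a time. For what comes next, bond orders are Wiberg bond orders in the IAO basis, at B3LYP-D3(BJ)/def2-SVP. The group stands on C4, one bond from C5. The bond to ask about next is C5-N8. C5-N8 at the transition state of the cyano member, 1.60 Å, is shorter than that bond at the transition state of the methoxy member, 1.70 Å. Then comes the other forming bond, C3-O6, where C3 has C7 between itself and C4. C3-O6 at the transition state of the cyano member, 2.00 Å, is shorter than that bond at the transition state of the methoxy member, 2.15 Å.

Which bond has come further within each member? C5-N8 is further along than C3-O6 at the transition state of the cyano member, and C5-N8 is further along than C3-O6 at the transition state of the methoxy member. How far have the two bonds come as a pair? The mean share of their change in bond order that the two forming bonds have made at the transition state of the methoxy member, 52%, is smaller than that at the transition state of the cyano member, 62%. How evenly do they change? The synchronicity at the transition state of the methoxy member, 0.64, and that at the transition state of the cyano member, 0.68, are about the same. Where does each saddle point stand on its path? The transition state of the cyano member is late, and the transition state of the methoxy member is central. And where does the step end? The reaction energy in electronic energy between the separate, relaxed molecules of the two sides at ωB97M-V/def2-TZVP//B3LYP-D3(BJ)/def2-SVP in the gas phase for the cyano member, -6.0 kcal/mol, is higher than that for the methoxy member, -12.7 kcal/mol.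

One last question remains for this pair: does the C5-N8 distance at the transition state go along with the barrier?

In this pair the lower barrier in electronic energy above the separated molecules at ωB97M-V/def2-TZVP//B3LYP-D3(BJ)/def2-SVP in the gas phase goes with the longer C5-N8 distance at the transition state.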